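Take the drawing and read off with me which groups sit on the reacting atoms: `CC[C:3]#[N+:4][N-:8]C.CO[C:7]#[CH:9]>>CC[c:3]1[n:4][n:8](C)[c:7](OC)[cH:9]1`. As drawn, from left to right, this step is a 1,3-dipolar cycloaddition of a nitrile imine to an alkyne.

What do you see in the nitrile imine, `CC[C:3]#[N+:4][N-:8]C`? It has a row of three reacting atoms, C3, N4 and N8. C3 and N4 share a triple bond, N4 carries a formal plus charge, and N8 carries a formal minus charge. C3 bears an ethyl group and N8 bears a methyl group, while N4 has no group of its own, only its two neighbours in the row.

And the alkyne, `[CH:9]#[C:7]OC`? Its two reacting atoms, C7 and C9, share a triple bond. C7 bears a methoxy group, joined through the oxygen, and C9 bears a hydrogen.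

Which atoms meet? The labels tell you. C3 pairs with C9, so the carbon with the ethyl group joins the carbon with the hydrogen. N8 pairs with C7, so the nitrogen with the methyl group joins the carbon with the methoxy group. Two bonds form, C3-C9 and N8-C7.

What becomes of the bonds already there? Write the product with alternating bonds: C3-N4 drops to a double bond, and C9-C7 drops to a double bond. N4-N8 links the same two nitrogens on both sides of the arrow.

What do you have at the end? In `CCc1cc(OC)n(C)n1` you have a new five-membered ring of three carbons and two neighbouring nitrogens, with no formal charge left, and every group still on the atom that brought it.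

Counted from the separated molecules: electronic energies, gas phase, geometries from B3LYP-D3(BJ)/def2-SVP throughout. +3.8 kcal/mol: by so much this step's barrier moves from B3LYP-D3(BJ)/def2-SVP, 3.6 kcal/mol, to ωB97M-V/def2-TZVP, 7.4 kcal/mol. For that change the class's median is +3.5 kcal/mol over 103 steps computed alike; eight of ten lie between +2.6 kcal/mol and +4.8 kcal/mol; this step lies inside that span. For a next step of this class computed alike: add the class's median to the barrier at B3LYP-D3(BJ)/def2-SVP and allow for 1.3 kcal/mol: so near the sum came to the barrier at ωB97M-V/def2-TZVP in eight of ten or more of these steps. This step's own sum, 7.1 kcal/mol, misses its barrier at ωB97M-V/def2-TZVP by 0.3 kcal/mol: within the allowance.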